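How far along its path does the saddle point of this step lie, and does it go with the other steps of its kind: `C=C[N:8]=[N+:5]=[N-:6].COC(=O)[C:4]#[C:7]C(F)(F)F>>C=C[n:8]1[n:5][n:6][c:7](C(F)(F)F)[c:4]1C(=O)OC`?

Two bonds have to be made, N8-C4 and N6-C7, and each joins an end of the azide chain to an end of the alkyne.

The step drawn here, read from left to right, is a 1,3-dipolar cycloaddition of an azide to an alkyne.

Let us read the two partners one at a time. The azide is `C=C[N:8]=[N+:5]=[N-:6]`, and its chain runs N8, N5, N6. N8 is the inner end of that chain, N5 is the middle atom with the formal positive charge, and N6 is the terminal atom with the formal negative charge. N8 carries a vinyl group, which is drawn the same on both sides of the arrow. N5 and N6 carry nothing beyond their neighbours in the chain.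

The alkyne is `COC(=O)[C:4]#[C:7]C(F)(F)F`, and its triple bond is C4-C7. C4 carries a methyl ester group, attached through the carbonyl carbon of the ester. C7 carries a trifluoromethyl group. Each alkyne carbon bears one substituent, and the two substituents differ.

Now put the labels together. N8 bonds to C4, so the nitrogen with the vinyl group meets the carbon with the ester group. N6 bonds to C7, so the terminal nitrogen meets the carbon with the trifluoromethyl group.

The product is `C=C[n:8]1[n:5][n:6][c:7](C(F)(F)F)[c:4]1C(=O)OC`. It holds a five-membered ring of three nitrogen atoms and two carbon atoms, a triazole. Walking round that ring from N8, one passes N5, N6, C7 and C4 and comes back to N8. The vinyl group stays on N8, the ester group on C4 and the trifluoromethyl group on C7, so the vinyl and ester groups stand on neighbouring ring atoms.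

Three further bonds belong to the account, N8-N5, N5-N6 and C4-C7. N8-N5 and N5-N6 are drawn double in the azide, C4-C7 is drawn triple in the alkyne, and all three are bonds of the aromatic ring in the product. The step therefore has two bonds to make and three whose order goes down, all among the five atoms N8, N5, N6, C7 and C4.

Energies are electronic, at B3LYP-D3(BJ)/def2-SVP in the gas phase, counted from the complex of the two partners; how far a bond has come means the share made of its change in Wiberg bond order between the path's two ends. The step has a barrier of 16.4 kcal/mol and a reaction energy of -72.6 kcal/mol. At the saddle point N8-C4 measures 2.17 Å (bond order 0.27) and N6-C7 measures 2.23 Å (bond order 0.25). The 145 steps of its class, computed alike, have a median of 22% for how far the two forming bonds have come at the saddle point, and eight of ten lie between 21% and 24%; here it is 20% on the mean: this step lies at the lower edge of that span, within a point of its end. Halved at the median of their reaction energies, -66.6 kcal/mol, these steps show a median of 21% at the saddle points of the more downhill half and of 22% in the other half: within a point of each other: in this class the two halves do not part; this step is of the more downhill half. Three classes computed alike, in the order of their median reaction energies, each with that median and with the median of how far the bonds have come at its saddle points: this step's own class, 145 steps: -66.6 kcal/mol, 22%; 43 steps of the kind a retro-Diels-Alder loss of an alkene from a bicyclooctadiene to an arene: -10.3 kcal/mol, 50%; 143 steps of the kind a [2+2] cycloreversion of a beta-lactone to a ketene and a carbonyl compound: +25.4 kcal/mol, 62%. Within 2 points of the median of this step's class: there lie eight of ten or more of its steps, and so much a next step of the class has to allow for.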